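Start where nothing has changed yet, and take stock of what is drawn. One partner is `CC(=O)[N-:4][N+:9](C)=[CH2:5]`: a methylene carbon C5 doubly bonded to the positively charged N9, which bears a methyl group and is bonded to the negatively charged N4, itself attached to an acetyl group. The other partner is `CO[C:2]#[C:8]C`: a triple bond between C2, which bears the methoxy group, and C8, which bears a methyl group. The product is `CO[C:2]1=[C:8](C)[N:4](C(C)=O)[N:9](C)[CH2:5]1`, a ring of five atoms made up of C2, C8, N4, N9 and C5.

What has to happen to get there? C5-C2 forms and N4-C8 forms. C5-N9 drops to a single bond, and the triple bond C2-C8 ends as a double bond in the ring. The drawing says that much and stops. It leaves three things open. Where do the atoms stand, and what has the energy done, at the start of the stretch in which the bonds change? How high is the top, and where does it lie? Do the two new bonds change together or one after the other?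

None of this can be discussed until the terms are fixed. On energies: unless something else is named, an energy here is an electronic energy at B3LYP-D3(BJ)/def2-SVP in the gas phase, and a barrier is counted from the complex of the two partners. On bonding: the bond orders are of Wiberg's kind, in the IAO basis.

Now the reactant end of the stretch. The things to look at are the two gaps, from C5 to C2 and from N4 to C8, and the energy that goes with them. In the calculation, at 2% of the stretch of the path in which the bonds change the electronic energy at B3LYP-D3(BJ)/def2-SVP in the gas phase is 7.6 kcal/mol above the complex of the two partners, with C5-C2 at 2.59 Å (bond order 0.07), N4-C8 at 2.75 Å (0.05).

The next thing to know is the height of the top. The path's own saddle point stands for a barrier of 12.2 kcal/mol in electronic energy above the complex of the two partners at B3LYP-D3(BJ)/def2-SVP in the gas phase. A sceptic asks for a second opinion on the same geometry, and the single-point energy yields a barrier of 16.0 kcal/mol in electronic energy above the complex of the two partners at ωB97M-V/def2-TZVP//B3LYP-D3(BJ)/def2-SVP in the gas phase. As to its place, the transition state comes at 28% of the stretch of the path in which the bonds change.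

Beyond the top, the question is what each of the two contacts has become, so look again at both distances and both bond orders on the product side. The computed path shows that at 74% of the stretch of the path in which the bonds change the electronic energy at B3LYP-D3(BJ)/def2-SVP in the gas phase is 14.6 kcal/mol below the complex of the two partners, with C5-C2 at 1.55 Å (bond order 0.91), N4-C8 at 1.99 Å (0.66).

That leaves the matter of sequence, which needs the whole path and each bond's own course along it. For the carbon-carbon contact, C5-C2 reaches half of its change at 36% of the stretch of the path in which the bonds change. For the nitrogen-carbon contact, N4-C8 reaches half of its change at 60% of that stretch. The calculation's verdict on the sequence is that along the path C5-C2 changes before N4-C8.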